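The forecaster thought at once of a dipole adding across a triple bond. I follow that thread before I look at any number.

What do the drawings give me? The reaction is `C=CC[N+:2](=[CH2:4])[O-:1].N#C[C:7]#[C:5]C#N>>C=CC[N:2]1[CH2:4][C:7](C#N)=[C:5](C#N)[O:1]1`. Partner A is `C=CC[N+:2](=[CH2:4])[O-:1]`, which bears O1, N2 and C4, and partner B is `N#C[C:7]#[C:5]C#N`, which bears C5 and C7. Two bonds form, C4-C7 and O1-C5, and the product holds a five-membered ring. C4 carries only hydrogens. N2 carries the allyl group. C5 and C7 each carry a cyano group.

Now the forecaster's reasoning. The forecaster judged the dipole to be small and unhindered, and it mistook the methylene carbon for the nucleophilic end, which in a nitrone like this one is the oxygen. The forecaster argued that the two cyano groups should pull electron density out of the triple bond. It reasoned that charge would flow from the dipole toward the alkyne, so the barrier should be low. The forecaster expected two new sigma bonds to make the step strongly downhill. An easy, downhill step should reach its transition state early, with both new bonds still long. The forecaster thought the carbon end would reach across first, so the carbon-carbon distance should be the shorter of the two. The oxygen end was expected to trail, since the forecaster pictured the two alkyne carbons as alike and assumed that the dipole's supposed bias toward carbon would decide.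

I commit to that and move to the calculation. Geometry comes before energy. At the saddle point the reacting atoms form a ring of five atoms, and the vibration that carries the system across is a single imaginary frequency of 333i cm-1. I take the carbon-carbon contact. The optimised structure has C4-C7 measuring 2.24 Å at the transition state. The forecast of 2.20 Å for C4-C7 came out 0.04 Å too short, which counts as a hit. Next the oxygen contact. Here I find O1-C5 measuring 2.02 Å. On this distance, the forecast of 2.36 Å for O1-C5 came out 0.34 Å too long.

Now the height of the climb. I need a convention: unless something else is named, an energy here is an electronic energy with zero-point energy at ωB97M-V/def2-TZVP on geometries from B3LYP-D3(BJ)/def2-SVP in the gas phase, and a barrier is counted from the complex of the two partners. The calculation gives a 10.2 kcal/mol barrier in electronic energy with zero-point energy above the complex of the two partners at ωB97M-V/def2-TZVP//B3LYP-D3(BJ)/def2-SVP in the gas phase. As for that number, the blind forecast of 9.0 kcal/mol for the barrier in electronic energy with zero-point energy above the complex of the two partners at ωB97M-V/def2-TZVP//B3LYP-D3(BJ)/def2-SVP in the gas phase came out 1.2 kcal/mol too low, which counts as a hit. Beyond the saddle point the step ends with a -45.8 kcal/mol reaction energy in electronic energy with zero-point energy between the minima at the two ends of the path at ωB97M-V/def2-TZVP//B3LYP-D3(BJ)/def2-SVP in the gas phase.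

How far have the bonds come at the top? One more convention: the charges are IAO charges and the bond orders are of Wiberg's kind, in the IAO basis, at B3LYP-D3(BJ)/def2-SVP. Then I read the two forming bonds one by one. C4-C7 has made 30% of its change in bond order at the transition state, and O1-C5 has made 29% of its change in bond order. Where the charge has gone is the next question, and partner A has given up 0.21 e of charge at the transition state. That leaves the place of the saddle point on the path. The blind forecast that the transition state would be early holds: this is an early transition state.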